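`C[C:3]#[N+:7][N-:9]/[C:5](C)=[N:4]/CC#N`

What has to be made and broken between C3, N4 and their neighbours in `C[C:3]#[N+:7][N-:9]/[C:5](C)=[N:4]/CC#N>>C[c:3]1[n:7][n:9][c:5](C)[n:4]1CC#N`?

As drawn, from left to right, this step is a ring closure of an N-imidoyl nitrile imine to a 4H-1,2,4-triazole.

How many bonds are new on the product side? One: C3-N4 forms, and it closes the ring. No bond is lost between any two atoms of the reactant.

What is the molecule on the left? It is an open chain with two formal charges. C3 is joined by a triple bond to N7, which bears the formal positive charge. N9 bears the formal negative charge and is bonded to C5, and C5 is joined by a double bond to N4.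

What sits at the atoms of the new bond? C3 carries a methyl group, and N4 carries a cyanomethyl group. C5, the atom between N9 and N4, carries the second methyl group.

What is the molecule on the right? It is a neutral ring of five atoms. In the drawing with localised bonds, C3-N7 is a double bond, N9-C5 rises to a double bond and C5-N4 drops to a single bond. N4 has three single bonds: to C3, to C5 and to the cyanomethyl group.

All energies are electronic energies in the gas phase; both levels are run on one set of geometries, from B3LYP-D3(BJ)/def2-SVP; by reaction energy is meant the difference between the reactant and the product, each at its lowest located minimum.

From M06-2X/def2-TZVP to ωB97M-V/def2-TZVP this step's reaction energy goes from -53.1 kcal/mol to -56.7 kcal/mol, a shift of -3.6 kcal/mol.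

In this class, with 33 steps counted, the same change of level shifts the reaction energy by -3.8 kcal/mol in the median, by -4.3 kcal/mol to -3.4 kcal/mol in eight of ten; this step is among those counted and lies inside that span.

As to a further step of the class, take 3.8 kcal/mol off the value at M06-2X/def2-TZVP, and the result estimates its reaction energy at ωB97M-V/def2-TZVP, give or take 0.5 kcal/mol (how far the span above reaches from its median); that margin is on the change of level alone.

This step by the rule: -53.1 kcal/mol less 3.8 kcal/mol comes to -56.9 kcal/mol, where ωB97M-V/def2-TZVP gives -56.7 kcal/mol; the difference, 0.2 kcal/mol, is inside the margin.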